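What could the forecaster see, and what not? It had the drawn structures, the list of bonds that change, the level and the medium; no length, no bond order and no energy of the calculation. The reaction is `[H]/N=[C:4](/[N:6]=[C:7]=[O:1])[CH2:5]O>>[O+:1]#[C-:7].N=[C:4]=[N:6][CH2:5]O`. In the reactant `[H]/N=[C:4](/[N:6]=[C:7]=[O:1])[CH2:5]O`, C4 carries the hydroxymethyl carbon C5 and the nitrogen N6, and N6 carries the C7 and O1 of the isocyanate group. Between reactant and products, C5-C4 breaks, C5-N6 forms and N6-C7 breaks. The products are two molecules, `[C-]#[O+]` and `N=C=NCO`.

What did the forecaster make of this? The forecaster pictured C5 bridging C4 and N6 at the transition state, in a triangle of three atoms. It reasoned that a saturated carbon with a hydroxyl group would be a poor migrating group, having neither a lone pair nor a pi system to support the bridging. The forecaster thought that N6 could begin to bind C5 only once the isocyanate group was distorted, and that this would cost energy. With three bonds changing at once in a small ring, a high barrier was expected. The forecaster judged that the products would gain no strong stabilisation against the reactant, and it reasoned that the carbon-carbon bond would have to be largely broken before C5 could bond to N6. From this it expected a central transition state, with both bonds to C5 long and weak.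

What has to be known to test the geometry? The distances at the saddle point come before anything else. The calculation gives lengths of 2.11 Å for C5-N6 and 1.91 Å for N6-C7 and 1.81 Å for C5-C4 at the transition state. Distances alone do not say how far a bond has changed, and a definition is needed here: by bond order is meant the Wiberg bond order in the IAO basis, by charge the IAO charge, at B3LYP-D3(BJ)/def2-SVP on the data set's geometries. On the migrating carbon's two bonds, C5-C4 has made 46% of its change in bond order at the transition state, and C5-N6 has made 24% of its change in bond order. On the bond to the departing fragment, N6-C7 has made 74% of its change in bond order. For the three bonds as a group, on average the three forming and breaking bonds stand at 48% of their change in bond order.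

What must be fixed before an energy can be quoted? A convention: what follows is electronic energy at B3LYP-D3/TZVP in the gas phase wherever nothing else is named, with each barrier counted from the reactant as the data set optimised it on its own. The saddle point and the energies, at B3LYP-D3/TZVP, come from the RGD1 data set, which assigned the saddle point to this reaction with a trained classifier and reports no path followed from it at a DFT level; ours, on the data set's geometries, are the bond orders and charges, at B3LYP-D3(BJ)/def2-SVP. How high is the saddle point? The calculation gives an 85.2 kcal/mol barrier in electronic energy at B3LYP-D3/TZVP in the gas phase (above the reactant as the data set optimised it on its own). Where do the two products stand? The calculation gives a reaction energy of 21.3 kcal/mol in electronic energy at B3LYP-D3/TZVP in the gas phase (between the molecules of the two sides, each as the data set optimised it on its own). For the way back it gives a reverse barrier in electronic energy at B3LYP-D3/TZVP in the gas phase (above the separate products, each as the data set optimised it on its own) that comes to 64.0 kcal/mol.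

Now the verdicts, item by item. On the forming bond: the blind forecast of 2.00 Å for C5-N6 at the transition state was 0.11 Å too short, which counts as a hit. On the breaking carbon-carbon bond: the forecast of 1.95 Å for C5-C4 was 0.14 Å too long, which counts as a hit. On the character of the saddle point: the blind forecast that the transition state would be central holds: this is a central transition state. On the height: the blind forecast of 55.0 kcal/mol for the barrier in electronic energy at B3LYP-D3/TZVP in the gas phase (above the reactant as the data set optimised it on its own) was 30.2 kcal/mol too low.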